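Bonds to make and break in `Fc1ccccc1[C:3]#[N+:8][S-:6].[CH:9]#[CH:5]>>Fc1ccccc1-[c:3]1[n:8][s:6][cH:5][cH:9]1`: C3-C9 and S6-C5 are the new ones, with neither present on the left. As drawn, from left to right, this step is a 1,3-dipolar cycloaddition of a nitrile sulfide to an alkyne. Nothing is gone outright: no atom leaves its partner, and every bond between labelled atoms on the left still stands on the right. Left side, molecule one: `Fc1ccccc1[C:3]#[N+:8][S-:6]`, the nitrile sulfide, a benzene ring with fluorine on one ring carbon and C3 attached to the ring carbon next door. C3 has a triple bond to N8. N8 carries the formal plus charge and is bonded to S6, which carries the formal minus charge. Molecule two: `[CH:9]#[CH:5]`, acetylene, with a triple bond between C9 and C5. Right side: `Fc1ccccc1-[c:3]1[cH:9][cH:5][s:6][n:8]1`, an isothiazole, a five-membered ring running C3, N8, S6, C5, C9 and back to C3. The product has no formal charges. C3-N8 and C9-C5, both triple on the left, are ring bonds on the right. At the reacting atoms, C3 carries the fluorophenyl group, and C9 and C5 carry one hydrogen each. S6 ends up with N8 and C5 as its two neighbours. Each reaction energy is taken between the separate, relaxed molecules of the two sides; the two levels differ in how the energy is computed, not in the structures: the geometries are those of B3LYP-D3(BJ)/def2-SVP; all energies are electronic energies in the gas phase. The reaction energy of this step is -83.6 kcal/mol at B3LYP-D3(BJ)/def2-SVP, -80.6 kcal/mol at B3LYP-D3(BJ)/def2-TZVP; that is a shift of +3.0 kcal/mol. In this class, with 396 steps counted, the shift has a median of +3.0 kcal/mol, eight of ten from +1.8 kcal/mol to +4.3 kcal/mol; this step, one of those counted, lies inside that span. Given a further step of the class, the class's rule gives that step's reaction energy at B3LYP-D3(BJ)/def2-TZVP as the one at B3LYP-D3(BJ)/def2-SVP plus 3.0 kcal/mol; 1.3 kcal/mol is the margin, as far as that span reaches from the median; such a margin covers the move from one level to the other and says nothing of the error left at the second. Worked on this step, -83.6 kcal/mol plus 3.0 kcal/mol makes -80.6 kcal/mol: the value at B3LYP-D3(BJ)/def2-TZVP, to the tenth.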